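Student: In `C[C@H:7](/[N:1]=[NH+:2]\[CH-:5]O)[CH2:9]O>>C/[CH:7]=[N:1]\[NH:2][CH:5](O)[CH2:9]O`, how does the hydroxymethyl carbon C9 get from C7 over to C5, and what does the move cost?

Tutor: Begin with the ring of atoms in which the bonds change. Go round it in the reactant `C[C@H:7](/[N:1]=[NH+:2]\[CH-:5]O)[CH2:9]O`: C9 is bonded to C7, C7 to N1, N1 to N2, N2 to C5. Between C5 and C9 there is a gap. These five reacting atoms make up the ring at the transition state. C7 carries a methyl group and one hydrogen. C5 carries a hydroxyl group and the formal negative charge, and its neighbour N2 carries a hydrogen and the formal positive charge. C9 is a methylene carbon with a hydroxyl group of its own.

Now read the product `C/[CH:7]=[N:1]\[NH:2][CH:5](O)[CH2:9]O` in the same way. C5-C9 forms, and C9-C7 breaks. The double bond is drawn between N1 and N2 in the reactant and between C7 and N1 in the product, and both formal charges are gone. So the hydroxymethyl group migrates across the chain of two nitrogens, from one carbon end to the other.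

The drawings leave several things open. Where on the path does the transition state lie? How do the breaking and the forming bond stand there relative to each other? Is there a resting place on the way? How high is the top?

Two conventions are needed to follow the path. On bonding, charges are IAO charges and bond orders are Wiberg bond orders in the IAO basis. On energies, the level is B3LYP-D3(BJ)/def2-SVP in the gas phase and the energies are given in electronic energy, unless something else is named; a barrier is counted from the minimum at the reactant end of the path.

Look at the reactant end of the stretch and keep your eye on the two distances from C9, one to the carbon it leaves and one to the carbon it is heading for: at 3% of the stretch of the path in which the bonds change the electronic energy at B3LYP-D3(BJ)/def2-SVP in the gas phase is 35.6 kcal/mol above the minimum at the reactant end of the path, with C5-C9 at 2.75 Å (bond order 0.01), C9-C7 at 1.84 Å (0.83).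

Next, the location of the top. In the calculation, the transition state comes at 27% of the stretch of the path in which the bonds change, and judged by how far the bond changes have come, the transition state is central. How do the two bonds of C9 compare at that place? The computed bond orders say that at the transition state, C9-C7 is further along than C5-C9. Each bond also has its own midpoint: C9-C7 is half changed at 22% of the stretch of the path in which the bonds change, and C5-C9 is half changed at 40% of that stretch. As for a resting place, the path has a single stage.

Go on past the top and ask again to which carbon C9 belongs. The same two distances and bond orders tell it: at 49% of the stretch of the path in which the bonds change the electronic energy at B3LYP-D3(BJ)/def2-SVP in the gas phase is 46.2 kcal/mol above the minimum at the reactant end of the path, with C5-C9 at 2.36 Å (bond order 0.58), C9-C7 at 2.75 Å (0.06).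

That leaves the height, which is your second question. For the migration of C9 the calculation gives a 57.6 kcal/mol barrier in electronic energy above the minimum at the reactant end of the path at B3LYP-D3(BJ)/def2-SVP in the gas phase. A second treatment of the energy on the same geometries yields a 60.1 kcal/mol barrier in electronic energy above the minimum at the reactant end of the path at ωB97M-V/def2-TZVP//B3LYP-D3(BJ)/def2-SVP in the gas phase.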